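Start with the two ketones as drawn, `C[C:2]1=[C:5](Oc2ccccc2)[C@H:3]2CC[C@@H:1]1[C:9]2=[O:4]` and `C[C:2]1=[C:5](c2ccccc2)[C@@H:3]2CC[C@H:1]1[C:9]2=[O:4]`. In each, the carbonyl carbon C9 bridges C1 and C3, and a two-carbon chain of methylene groups links the same two bridgeheads. The third link between them is the C2-C5 double bond, with a methyl group on C2 and the group that varies on C5: phenoxy in one member, phenyl in the other. For carbon monoxide to leave, C3-C9 and C1-C9 break. C3-C5 rises to a double bond, C2-C1 rises to a double bond, C9-O4 rises to a triple bond, and C5-C2 drops to a single bond. What is left is a six-membered ring carrying two double bonds. The group that varies stands on an atom of the old alkene, next to C3, and C3 is one of the two atoms that part from C9.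

From these structures the forecaster reasoned that both groups would conjugate with the alkene in the reactant and with the growing diene on the way out. The forecaster thought a phenyl ring would bring a whole aryl pi system into direct conjugation with that diene and would stabilize the transition state. A phenoxy group was thought to give a lone pair to C5, but the forecaster argued that the oxygen would already share that pair with its own ring. It reasoned that donation at C5 should be less useful here than direct conjugation. The forecaster expected the phenyl member to have the lower barrier, by a small margin.

What follows is electronic energy at ωB97M-V/def2-TZVP on geometries from B3LYP-D3(BJ)/def2-SVP in the gas phase wherever nothing else is named, with each barrier counted from the reactant at its lowest located minimum. The blind forecast that the phenyl member would have the lower barrier does not hold: the barrier in electronic energy above the reactant at its lowest located minimum at ωB97M-V/def2-TZVP//B3LYP-D3(BJ)/def2-SVP in the gas phase for the phenyl member, 39.6 kcal/mol, is higher than that for the phenoxy member, 37.2 kcal/mol. As for the size of the gap, the blind forecast of 1.5 kcal/mol for the gap by which the phenyl member would lie below the other, both barriers taken in electronic energy above the reactant at its lowest located minimum at ωB97M-V/def2-TZVP//B3LYP-D3(BJ)/def2-SVP in the gas phase, came out 3.9 kcal/mol too large. From one member to the other, the barrier in electronic energy above the reactant at its lowest located minimum at ωB97M-V/def2-TZVP//B3LYP-D3(BJ)/def2-SVP in the gas phase of the phenoxy member lies 2.4 kcal/mol below that of the phenyl member.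

Next comes the transition state of each member. The charges are IAO charges and the bond orders are of Wiberg's kind, in the IAO basis, at B3LYP-D3(BJ)/def2-SVP. The bonds to ask about are those to C9, beginning with C3-C9 beside the changed group. At the transition state of the phenoxy member, C3-C9 and C1-C9 are about equally far along. Placed on the path, the transition state is central in both members. Across the other measures of the two saddle points, the two members are about the same in the mean share of their change in bond order that the two breaking bonds have made, the charge on C1, the charge on C9 and the synchronicity, all at the transition state. At the end of the step, the reaction energy in electronic energy between the separate, relaxed molecules of the two sides at ωB97M-V/def2-TZVP//B3LYP-D3(BJ)/def2-SVP in the gas phase for the phenyl member, 10.3 kcal/mol, is higher than that for the phenoxy member, 6.8 kcal/mol. Turning to C3, the atom beside C5, the charge on C3 at the transition state of the phenyl member, -0.11 e, is more positive than that at the transition state of the phenoxy member, -0.16 e.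

Does the charge on C3 go along with the barrier here?

In this pair the lower barrier in electronic energy above the reactant at its lowest located minimum at ωB97M-V/def2-TZVP//B3LYP-D3(BJ)/def2-SVP in the gas phase goes with the more negative charge on C3 at the transition state.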